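Look at the step on the board: `C/[N+:7]([CH2-:8])=[CH:6]/C.CC[C:4]#[C:5]C>>CC[C:4]1=[C:5](C)[CH2:8][N:7](C)[C@@H:6]1C`. The step drawn here, read from left to right, is a 1,3-dipolar cycloaddition of an azomethine ylide to an alkyne. Which bonds have to be made? C6-C4 forms and C8-C5 forms, two new carbon-carbon bonds between the two molecules. Which bonds change without breaking? C6-N7 drops to a single bond, and the triple bond C4-C5 becomes the double bond of the product. What is the ylide here? A chain of three atoms, C6, N7 and C8. N7 carries a methyl group and a formal positive charge, C8 is a methylene end with a formal negative charge, and C6 bears one hydrogen and a methyl group. And the alkyne? It carries an ethyl group on C4 and a methyl group on C5. What comes out? A five-membered ring of one nitrogen, N7, and four carbons. The formal charges on N7 and C8 are gone, and C6 is now a stereocentre with the configuration drawn.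

The geometries are those optimised in the gas phase, and a solvent model enters by single-point energies on them; a barrier is counted from the separated molecules; the barriers told here are electronic energies, all at B3LYP-D3(BJ)/def2-SVP. For this step the calculation gives a barrier of 2.1 kcal/mol in the gas phase and of 4.7 kcal/mol in a conductor-like polarizable continuum model of acetonitrile, a shift of +2.6 kcal/mol with the change of medium. Among the steps counted for the class, 208 in all, the median shift of the barrier is +2.6 kcal/mol; eight of ten lie between +1.9 kcal/mol and +3.3 kcal/mol; this step belongs to those counted and lies within that span. If a further step of this class is in question, add 2.6 kcal/mol to its barrier in the gas phase to estimate the one in the conductor-like model of acetonitrile; the margin on that is 0.7 kcal/mol, the span's greatest distance from the median; no error of a continuum model is in that margin, only the spread of the shift. For the step at hand, 2.1 kcal/mol plus 2.6 kcal/mol gives 4.7 kcal/mol, the very value computed in the conductor-like model of acetonitrile, to the tenth; with nothing added the gap would be 2.6 kcal/mol.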